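In `O=[c:4]1[o:3][n:2][c:6]([CH2:7]CC(F)(F)F)[o:1]1>>O=[C:4]=[O:3].FC(F)(F)C[CH2:7][N:2]=[C:6]=[O:1]`, C7-N2 forms and C7-C6 breaks, which moves the side chain from C6 to the neighbouring ring nitrogen N2, while N2-O3 and C4-O1 break, which opens the ring at two places and splits it into two molecules.

The reactant is a five-membered ring of two oxygens, one nitrogen and two carbons. C4 lies between O1 and O3 and carries a carbonyl oxygen outside the ring. C6 lies between O1 and N2, and N2 has O3 as its other ring neighbour. The side chain sits on C6: its C7 is a methylene group, linked through a second methylene group to a carbon that bears three fluorines, the trifluoromethyl group. N2 bears no substituent in the reactant.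

The two new molecules are carbon dioxide and an isocyanate. O3 departs with C4, and O3-C4 rises to a double bond, which leaves C4 bearing two doubly bound oxygens in carbon dioxide. O1 remains with C6, and C6-O1 rises to a double bond in the isocyanate, where C6 now bears only N2 and O1, and N2 now bears the side chain through C7.

A card (a summary in numbers, counted over reactions of one class) of this reaction's class rests on 49 reactions that we have computed ourselves; each is, as drawn, a loss of carbon dioxide from a dioxazolone to an isocyanate (the Lossen type); without exception they start from a 1,4,2-dioxazol-5-one whose position 3 is bound to a CH2 group. The setting: electronic energy, ωB97M-V/def2-TZVP//B3LYP-D3(BJ)/def2-SVP, the gas phase; a barrier is measured from the minimum at the reactant end of the path. The card's barriers have a median of 41.9 kcal/mol; eight of ten lie between 41.4 kcal/mol and 42.7 kcal/mol. On its own members, one left out at a time, the card's estimate errs by 0.4 kcal/mol on the mean and stays within two kcal/mol for 100% of them. Without this reaction in the count the card's median, its estimate, is 41.9 kcal/mol. This reaction's barrier from the calculation itself is 41.5 kcal/mol. The range of eight in ten of the card's barriers has this one at its lower edge, within 0.1 kcal/mol of that end. Estimate and calculation lie 0.4 kcal/mol apart, the estimate too high; on the mean the card errs by 0.4 kcal/mol, so this miss is about as large. At the saddle point, eight of ten of the card's reactions show C7-N2 at 2.20 Å to 2.24 Å; estimate 2.21 Å, calculation 2.21 Å; eight of ten of the card's reactions show C7-C6 at 1.56 Å to 1.58 Å; estimate 1.57 Å, calculation 1.56 Å; eight of ten of the card's reactions show N2-O3 at 1.91 Å to 1.94 Å; estimate 1.93 Å, calculation 1.92 Å; eight of ten of the card's reactions show C4-O1 at 2.15 Å to 2.24 Å; estimate 2.19 Å, calculation 2.27 Å.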